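What could the forecaster see, and what could it not? It saw the structures, the bonds that change, the level and the medium, and it saw no number of the calculation. The step as drawn is `CC[C:2]1=[CH:1][CH:8]=[CH:5]C1.CCC[CH:9]=[O:7]>>CCC[C@H:9]1[C@:2]2(CC)C[C@@H:5]([CH:8]=[CH:1]2)[O:7]1`. As drawn, from left to right, this step is a hetero-Diels-Alder reaction of a diene with a heterodienophile. Partner A is `CC[C:2]1=[CH:1][CH:8]=[CH:5]C1`, which bears C1, C2, C5 and C8, and partner B is `CCC[CH:9]=[O:7]`, which bears O7 and C9.

What can be read from the drawing alone? Partner A is a five-membered ring with an ethyl group on C2, and its diene runs through C2, C1, C8 and C5. Partner B carries a propyl chain on C9, the carbon of the carbonyl group. Two bonds form, C2-C9 and C5-O7. C9-O7 drops to a single bond, C1-C8 rises to a double bond, and C2-C1 and C8-C5 drop to single bonds. In the product, O7 links C5 to C9 as a bridging ether oxygen, and C2 is bonded to four carbons.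

Nothing in the drawing gives a height or a distance, so the forecaster had to reason its way to both. The forecaster reasoned that a carbonyl group with no strongly withdrawing substituent should be a poor partner for a hydrocarbon diene. It judged that the barrier should also grow as C2 becomes quaternary. It expected the entropy cost of joining two molecules to add to that barrier. For the geometry, the forecaster reasoned that the ethyl group should direct the more nucleophilic end of the diene toward the carbonyl carbon, but was probably mistaken in taking C2 for that end, since an ethyl group on C2 normally makes C5 the more nucleophilic one. It expected the carbon-carbon bond to be the more advanced of the two, and it expected the carbon-oxygen bond to stay longer because the carbonyl should remain largely intact. The forecaster thought that the ring should hold the diene ready for reaction. The forecaster pictured a transition state roughly midway between reactants and product.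

What has to be established before any of this can be tested? There must be a saddle point, and the calculation locates one with a single imaginary frequency of 525i cm-1. Along the reaction coordinate, the path runs in one stage.

Where do the two new bonds stand at that point? The optimised structure has C2-C9 at 1.99 Å at the transition state. The forecast of 2.12 Å for C2-C9 was 0.13 Å too long, which counts as a hit. The oxygen side needs its own check: the same structure has C5-O7 at 2.03 Å, and the forecast of 2.32 Å for C5-O7 was 0.29 Å too long. The yardstick for these distances is C2-C9 at 1.57 Å at the product end of the path and C5-O7 at 1.45 Å.

A distance alone gives no measure of progress, so a second quantity is needed. Bond orders are Wiberg bond orders in the IAO basis and charges are IAO charges, at B3LYP-D3(BJ)/def2-SVP. What has become of the bonds already present? The diene carbons carry a C1-C8 bond order of 1.47 at the transition state, a C2-C1 bond order of 1.30 and a C8-C5 bond order of 1.39. The aldehyde group shows a C9-O7 bond order of 1.39. And how far have the forming bonds come? C2-C9 has covered 52% of the way to its product bond order, and C5-O7 has covered 39% of the way to its product bond order. The two forming bonds have made 46% of their change in bond order on average. The blind forecast that the transition state would be central holds: the saddle point is central.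

Has charge passed between the molecules by then? Partner A has given up 0.25 e of charge at the transition state, and partner B has taken up 0.25 e of charge at the transition state.

That leaves the energies, and the convention behind them has to be fixed before any is quoted: unless the sentence names something else, read every energy as free energy (harmonic, 1 atm) at B3LYP-D3(BJ)/def2-TZVP on geometries from B3LYP-D3(BJ)/def2-SVP in the gas phase and every barrier as measured from the separated molecules. What does it cost to bring the two molecules into their saddle-point shapes? The electronic distortion energy of partner A at B3LYP-D3(BJ)/def2-SVP in the gas phase, 23.8 kcal/mol, is larger than that of partner B, 17.1 kcal/mol. Their contact there brings an electronic interaction energy of -22.5 kcal/mol between the two distorted partners at the transition state at B3LYP-D3(BJ)/def2-SVP in the gas phase. The electronic profile has a barrier that comes to 18.3 kcal/mol above the separated molecules, in electronic energy at B3LYP-D3(BJ)/def2-SVP in the gas phase. What does the whole step cost? It carries a 17.4 kcal/mol reaction energy between the separate, relaxed molecules of the two sides, in free energy (harmonic, 1 atm) at B3LYP-D3(BJ)/def2-TZVP//B3LYP-D3(BJ)/def2-SVP in the gas phase.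

How high, finally, is the barrier in free energy, and how much hangs on the method? Keeping the structures of the saddle point and of the minima on both sides as B3LYP-D3(BJ)/def2-SVP gave them, the barrier in free energy (harmonic, 1 atm) above the separated molecules in the gas phase is 33.9 kcal/mol at B3LYP-D3(BJ)/def2-SVP, 40.9 kcal/mol at B3LYP/6-31G(d), 36.3 kcal/mol at ωB97X-D/def2-SVP, 39.1 kcal/mol at ωB97X-D/def2-TZVP and 37.3 kcal/mol at B3LYP-D3(BJ)/def2-TZVP. The blind forecast of 31.0 kcal/mol for the barrier in free energy (harmonic, 1 atm) above the separated molecules at B3LYP-D3(BJ)/def2-TZVP//B3LYP-D3(BJ)/def2-SVP in the gas phase was 6.3 kcal/mol too low. For steps of this kind the more reliable ωB97M-V/def2-TZVP puts the reaction energy about 8 kcal/mol lower than B3LYP-D3(BJ)/def2-TZVP does, which would make it about +9 kcal/mol in free energy for this step.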